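Which bonds have to be made and which broken in `C/[N:3]=[C:7](\N)[CH:5](O)[C:1]#N>>C[N:3]([C:1]#N)/[C:7](N)=[CH:5]\O`? N3-C1 forms, and C5-C1 breaks. What is called its class here: steps of two public data sets, computed anew, whose bonds form, break and change in order between the same elements and in the same pattern as this one's. What do you have in the reactant? It is an amidine that also carries a cyano group and a hydroxyl group, and neither it nor the product bears a formal charge. Start at N3: this nitrogen carries a methyl group and is joined to C7 by a double bond. C7 carries an amino group and is bonded to C5. Now look at C5, a saturated carbon with one hydrogen and a hydroxyl group; its fourth bond goes to C1, the carbon of the cyano group. Where does that cyano group end up? It leaves C5 for N3, an atom two bonds away from C5 along the chain N3, C7, C5. The triple bond within the cyano group is drawn the same on both sides of the arrow. What has to happen to the rest of the chain? C5-C7 rises to a double bond, and C7-N3 drops to a single bond. In the calculation, the reacting atoms N3, C7, C5 and C1 form a ring of four atoms at the saddle point. And the product? It is an isomer of the reactant, an enol with a new N3-C1 bond: N3 now bears the cyano group beside its methyl group, and the new C5-C7 double bond has the hydroxyl group on C5 and the amino group on C7. Geometries from B3LYP-D3(BJ)/def2-SVP; on them electronic energies in the gas phase, barriers from the minimum at the reactant end of the path. Between M06-2X/def2-TZVP and ωB97M-V/def2-TZVP this step's barrier moves by 0.0 kcal/mol: from 62.7 kcal/mol to 62.7 kcal/mol. That move has a median of -0.1 kcal/mol in its class (282 steps computed alike) and runs from -0.8 kcal/mol to +1.0 kcal/mol in eight of ten: this step lies inside that span. A small median move, -0.1 kcal/mol: what counts on a next step of this class computed alike is the allowance, 1.1 kcal/mol around the barrier at M06-2X/def2-TZVP with the median added: it held in eight of ten or more of these steps. On this step itself 62.7 kcal/mol with the median added gives 62.6 kcal/mol, 0.1 kcal/mol from the 62.7 kcal/mol at ωB97M-V/def2-TZVP: within that allowance; with nothing added the two barriers lie 0.0 kcal/mol apart; this step is one of the 282 steps counted.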